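What is the barrier of this step, and from where is it counted?

Start with the drawing: `[CH2:9]=[S+:8][O-:3].C/[CH:1]=[CH:4]\c1cccnc1>>C[C@H:1]1[O:3][S:8][CH2:9][C@H:4]1c1cccnc1`. On the alkene, C1 carries a methyl group and C4 carries the pyridine ring. In the other partner, C9 is a methylene end bonded to S8, and S8 bears O3. Two bonds form, C9-C4 and O3-C1, while C4-C1 and C9-S8 drop to single bonds. The product holds a ring of five atoms.

The step drawn here, read from left to right, is a 1,3-dipolar cycloaddition of a sulfine (a thiocarbonyl oxide) to an alkene.

Before any number, consider what a forecaster made of these structures. The forecaster reasoned that a small sulfine should be a reactive dipole. It reasoned that the pyridine ring should ease the addition at C4 somewhat. It thought that the ring nitrogen should make the alkene a little less nucleophilic. From these points the forecaster judged how high the barrier should be. The forecaster expected a clearly downhill step. It reasoned that two strong new bonds should outweigh the weak bonding spent in the alkene and the sulfine. It assumed that lost conjugation with the pyridine ring and the new saturated ring would take back part of that gain.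

Now to the height itself. Throughout, barriers are counted from the separated molecules; unless something else is named they are given in electronic energy, in the gas phase, at ωB97M-V/def2-TZVP//B3LYP-D3(BJ)/def2-SVP. The calculation finds a 20.3 kcal/mol barrier in electronic energy above the separated molecules at ωB97M-V/def2-TZVP//B3LYP-D3(BJ)/def2-SVP in the gas phase. On the height of this climb, the blind forecast of 17.0 kcal/mol for the barrier in electronic energy above the separated molecules at ωB97M-V/def2-TZVP//B3LYP-D3(BJ)/def2-SVP in the gas phase lies 3.3 kcal/mol under the calculated value.

That is one kind of energy among several for the same saddle point. The next kind brings a 21.8 kcal/mol barrier in electronic energy with zero-point energy above the separated molecules at ωB97M-V/def2-TZVP//B3LYP-D3(BJ)/def2-SVP in the gas phase. For enthalpy the computed figure is a 21.1 kcal/mol barrier in enthalpy above the separated molecules at ωB97M-V/def2-TZVP//B3LYP-D3(BJ)/def2-SVP in the gas phase. Free energy then gives a 34.6 kcal/mol barrier in free energy (harmonic, 1 atm) above the separated molecules at ωB97M-V/def2-TZVP//B3LYP-D3(BJ)/def2-SVP in the gas phase.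

The treatment of low modes after Grimme gives each vibration an entropy between that of a harmonic oscillator and that of a free rotor, nearer the rotor the softer the vibration, while zero-point energy and enthalpy stay harmonic. That treatment yields a 34.9 kcal/mol barrier in free energy (low modes after Grimme, 1 atm) above the separated molecules at ωB97M-V/def2-TZVP//B3LYP-D3(BJ)/def2-SVP in the gas phase.

Changing the standard state, the harmonic treatment gives a 32.7 kcal/mol barrier in free energy (harmonic, 1 M) above the separated molecules at ωB97M-V/def2-TZVP//B3LYP-D3(BJ)/def2-SVP in the gas phase. The Grimme treatment on that same standard state comes to a 33.0 kcal/mol barrier in free energy (low modes after Grimme, 1 M) above the separated molecules at ωB97M-V/def2-TZVP//B3LYP-D3(BJ)/def2-SVP in the gas phase.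

Now shift the start of the count. From the second start the calculation has a 26.1 kcal/mol barrier in electronic energy above the complex of the two partners at ωB97M-V/def2-TZVP//B3LYP-D3(BJ)/def2-SVP in the gas phase. In free energy the same start gives a 28.9 kcal/mol barrier in free energy (harmonic, 1 M) above the complex of the two partners at ωB97M-V/def2-TZVP//B3LYP-D3(BJ)/def2-SVP in the gas phase. Counted from the complex of the two partners the barrier in electronic energy at B3LYP-D3(BJ)/def2-SVP in the gas phase is 9.6 kcal/mol higher than counted from the separated molecules. The depth of the complex is no sharp number here: in a double-zeta basis close partners borrow each other's basis functions, and that lowers both the complex and the transition state by a few kcal/mol against the separated molecules.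

Where does the step lead? The calculation has a reaction energy in electronic energy between the separate, relaxed molecules of the two sides at ωB97M-V/def2-TZVP//B3LYP-D3(BJ)/def2-SVP in the gas phase that comes to -38.6 kcal/mol. The blind forecast of -30.0 kcal/mol for the reaction energy in electronic energy between the separate, relaxed molecules of the two sides at ωB97M-V/def2-TZVP//B3LYP-D3(BJ)/def2-SVP in the gas phase lies 8.6 kcal/mol over the calculated value. The path itself has a reaction energy in electronic energy between the minima at the two ends of the path at ωB97M-V/def2-TZVP//B3LYP-D3(BJ)/def2-SVP in the gas phase that comes to -31.7 kcal/mol. The geometry method alone gives a reaction energy in electronic energy between the minima at the two ends of the path at B3LYP-D3(BJ)/def2-SVP in the gas phase that comes to -36.1 kcal/mol.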